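`O=C[C:6]([CH:5]=[CH2:1])=[CH2:7].C[C:3](c1ccco1)=[S:4]>>C[C@:3]1(c2ccco2)[CH2:1][CH:5]=[C:6](C=O)[CH2:7][S:4]1`

`O=C[C:6]([CH:5]=[CH2:1])=[CH2:7].C[C:3](c1ccccc1)=[S:4]>>C[C@:3]1(c2ccccc2)[CH2:1][CH:5]=[C:6](C=O)[CH2:7][S:4]1`

As drawn, from left to right, either reaction is a hetero-Diels-Alder reaction of a diene with a thiocarbonyl compound.

What stays the same in the 2-furyl member and the phenyl member is the diene and the way it joins its partner. The diene is a four-carbon chain with double bonds at C1-C5 and C6-C7, and an aldehyde group hangs on C6. Its partner is a thioketone: C3 is double-bonded to the sulfur, S4, and carries a methyl group and one further group. In each member two bonds form, C1-C3 and C7-S4. The two ends of the diene, C1 and C7, are the atoms that take up the thioketone: C1 joins its carbon, C7 its sulfur. C1-C5, C6-C7 and C3-S4 each drop to a single bond, and C5-C6 rises to a double bond.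

The one thing changed is that further group on C3. In the 2-furyl member it is a furan ring, five-membered with one oxygen, joined to C3 through the carbon next to that oxygen. In the phenyl member it is a benzene ring. Either way the group sits directly on C3, an atom that gains a bond.

The products are six-membered rings of five carbons and one sulfur, running C3, C1, C5, C6, C7, S4. The ring keeps one double bond, C5-C6, with the aldehyde group on C6. C3 ends up as a ring carbon holding the methyl group and the furan or benzene ring.

Both members' barriers are counted from the separated molecules; the energies at both levels rest on the geometries optimised at B3LYP-D3(BJ)/def2-SVP; which barrier is the lower is said only for gaps over 1.0 kcal/mol; electronic energy and the gas phase apply to every barrier here. At M06-2X/def2-TZVP the barrier is 6.3 kcal/mol for the 2-furyl member and 9.4 kcal/mol for the phenyl member, a gap of 3.1 kcal/mol with the 2-furyl member as the lower. The barriers at ωB97M-V/def2-TZVP are 7.1 kcal/mol for the 2-furyl member and 10.3 kcal/mol for the phenyl member; the gap is 3.2 kcal/mol, and the lower barrier is the 2-furyl member's. Set against M06-2X/def2-TZVP, ωB97M-V/def2-TZVP moves the 2-furyl member's barrier by +0.8 kcal/mol and the phenyl member's by +0.9 kcal/mol; with its sign, as the phenyl member's barrier less the 2-furyl member's, the gap reads +3.1 kcal/mol and then +3.2 kcal/mol: a move of 0.1 kcal/mol. Across 99 counted pairs of 135 reactions in this class, the median size of a barrier's move is 0.7 kcal/mol, that of a gap's move 0.2 kcal/mol; 0.3 kcal/mol or less is the move of eight gaps in ten; taken over the 68 pairs whose gap is called at M06-2X/def2-TZVP: the same order at ωB97M-V/def2-TZVP in 63, the other order in none, too close to call in 5; this pair is one of those counted. Should a further pair of this class come up, the gap at ωB97M-V/def2-TZVP is usually found within 0.3 kcal/mol of the gap at M06-2X/def2-TZVP; the barriers themselves move at least twice as far: 0.7 kcal/mol in the median against 0.2 kcal/mol; how true either level is lies outside these numbers. Here the gap moves by 0.1 kcal/mol, which is within the allowance of 0.3 kcal/mol; and the order stands: the lower barrier is the 2-furyl member's at M06-2X/def2-TZVP and at ωB97M-V/def2-TZVP.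

How often such an estimate holds was counted on some computed cases of the class; for further cases it may hold less often.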